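In the azide `C=C[N:8]=[N+:9]=[N-:3]`, the vinyl group stands on N8, N9 is the central atom of the chain, and N3 is the unsubstituted end. The partner `CO[C:6]1=[CH:5]CCC1=O` is a five-membered ring: its alkene carbon C6 bears the methoxy group and is bonded to the ketone carbon, while C5 bears one hydrogen and is bonded to a methylene group of the ring. The product as drawn is `C=C[N:8]1[N:9]=[N:3][C@@:6]2(OC)C(=O)CC[C@@H:5]12`. Two bonds form, N8-C5 and N3-C6. The drawing thus pairs the vinyl-bearing nitrogen N8 with C5, and the end nitrogen N3 with the methoxy-bearing carbon C6. A new five-membered ring of N8, N9, N3, C6 and C5 appears in the product, fused to the carbocycle. In the same step C5-C6 drops to a single bond, and N8-N9 drops to a single bond as well.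

As drawn, from left to right, this step is a 1,3-dipolar cycloaddition of an azide to an alkene.

At the saddle point the reacting atoms form a ring of five atoms. This saddle point and the minima on both sides were optimised at B3LYP-D3(BJ)/def2-SVP, and each further level named below is a single point on those geometries. How high is the barrier for these two molecules, and what energy separates the two sides of the equation? Unless something else is named, barriers are counted from the separated molecules and given in electronic energy, in the gas phase, at B3LYP-D3(BJ)/def2-SVP. For this step the calculation gives a barrier of 13.9 kcal/mol above the separated molecules, in electronic energy at B3LYP-D3(BJ)/def2-SVP in the gas phase. Across the whole step it finds a reaction energy of -24.1 kcal/mol between the separate, relaxed molecules of the two sides, in electronic energy at B3LYP-D3(BJ)/def2-SVP in the gas phase.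

What do the same structures give once the dispersion term is left out, at B3LYP/def2-SVP? The saddle point then stands at a barrier of 22.1 kcal/mol above the separated molecules, in electronic energy at B3LYP/def2-SVP//B3LYP-D3(BJ)/def2-SVP in the gas phase. The two sides are separated by a reaction energy of -15.9 kcal/mol between the separate, relaxed molecules of the two sides, in electronic energy at B3LYP/def2-SVP//B3LYP-D3(BJ)/def2-SVP in the gas phase. At B3LYP-D3(BJ)/def2-SVP, in electronic energy, the D3(BJ) dispersion term lowers the barrier, counted from the separated molecules, by 8.2 kcal/mol.

Next comes a change of basis set alone: what does B3LYP-D3(BJ)/6-31G(d) give for these structures? The saddle point here has a barrier of 13.1 kcal/mol above the separated molecules, in electronic energy at B3LYP-D3(BJ)/6-31G(d)//B3LYP-D3(BJ)/def2-SVP in the gas phase. For the two sides the computed value is a reaction energy of -25.1 kcal/mol between the separate, relaxed molecules of the two sides, in electronic energy at B3LYP-D3(BJ)/6-31G(d)//B3LYP-D3(BJ)/def2-SVP in the gas phase. With B3LYP-D3(BJ)/def2-SVP as the reference, B3LYP-D3(BJ)/6-31G(d)//B3LYP-D3(BJ)/def2-SVP moves the barrier, counted from the separated molecules, by no more than 0.8 kcal/mol, in electronic energy in the gas phase: the two values count as about the same.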